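In `[H]/N=[C:2](/C)[N@@H+:7](C)[O-:4]>>[H]/N=[C:2](/C)[O:4][NH:7]C`, C2 carries a methyl group and an imine nitrogen with its hydrogen, and its third neighbour is N7. This step is classed by the bonds that change in it: a carbon-oxygen bond forms and a carbon-nitrogen bond breaks; the other members are steps that start from one molecule, taken from a public data set and computed anew, that share this pattern. For the class it counts which bonds change and which of them share an atom, nothing else in the molecule; no member has more than 10 non-hydrogen atoms. N7 bears a methyl group, a hydrogen and O4 beside C2, four substituents in all, and it is drawn with a formal positive charge. O4 is a terminal oxygen with a formal negative charge, bonded to N7 alone. The reactant is an amine oxide whose nitrogen also holds a hydrogen, with opposite charges on neighbouring atoms and the molecule neutral overall. C2 and O4 are both attached to N7, which puts them two bonds apart in the drawn reactant. C2-O4 forms between those two atoms, and N7-C2 breaks at the atom they share. In the product `[H]/N=[C:2](/C)[O:4][NH:7]C` the new feature is the C2-O4 bond: C2 now bears O4 in place of N7, O4 is a neutral oxygen with two bonds, linking C2 to N7, and N7 is a neutral amine nitrogen bearing its methyl group, its hydrogen and O4. Both formal charges are gone from the drawing. Neither molecule contains a ring as drawn. Geometries from B3LYP-D3(BJ)/def2-SVP; on them electronic energies in the gas phase, barriers from the minimum at the reactant end of the path. Between M06-2X/def2-TZVP and ωB97M-V/def2-TZVP this step's barrier moves by -0.3 kcal/mol: from 18.2 kcal/mol to 17.9 kcal/mol. Of its class 145 steps are computed alike: for them that move has a median of -2.1 kcal/mol, and eight of ten lie between -3.2 kcal/mol and +0.1 kcal/mol: this step lies inside that span. A median move of -2.1 kcal/mol is less than the scatter around it: the allowance counts for more than the median; for a next step of this class computed alike, add the class's median to its barrier at M06-2X/def2-TZVP and allow 2.2 kcal/mol either way for the barrier at ωB97M-V/def2-TZVP: of the steps counted, eight of ten or more bear that out. Taken as it is, this step's barrier at M06-2X/def2-TZVP misses the one at ωB97M-V/def2-TZVP by 0.3 kcal/mol; the sum with the median, 16.1 kcal/mol, is 1.8 kcal/mol off, within the allowance; for this one step adding the median widens the miss. This step is one of the 145 steps counted.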